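I read the groups off the drawing: `N1(C(=O)N(c2c(Cl)ccc([c:2]2)C(F)(F)F)C[CH:8]=[CH2:5])CCN(C(Nc2c(Cl)ccc(c2)C(F)(F)F)=O)CC1>>C(=O)(N1CCN(C(=O)Nc2cc(ccc2Cl)C(F)(F)F)CC1)N1C[CH:8][CH2:5][c:2]2c1c(ccc2C(F)(F)F)Cl`. C2 is the radical carbon of the aryl ring. It sits between the ring carbon bearing the urea nitrogen and the ring carbon bearing the trifluoromethyl group. The chlorine stands on the other neighbour of that nitrogen-bearing carbon. The same nitrogen carries the allyl group: C8 is its inner alkene carbon, C5 its terminal methylene. In kind, the step is a six-membered ring closure by an aryl radical on an allyl group. One bond forms, C5-C2. C5-C8 drops to a single bond, and the radical sits on C8 in the product.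

What should that cost? The forecaster reasoned that aryl radicals were very reactive. It argued that a strong sigma bond replacing a weak pi bond would keep the intrinsic barrier down. The forecaster expected the main cost to be geometric. The allyl chain would have to bring C5 into the plane of the aryl ring, and the alkene would have to twist. Some rotation of the reactant might add to the barrier. The forming bond should be long at the saddle point, and the forecaster thought the tether would make it slightly tighter than in an intermolecular aryl addition.

Now I look at the saddle point. The optimised structure shows C5-C2 measuring 2.41 Å at the transition state and C5-C8 measuring 1.34 Å at the saddle point. On the forming bond, the forecast of 2.27 Å for C5-C2 was 0.14 Å too short. I set the reactant beside it, with C5-C8 of length 1.32 Å at the reactant end of the path. The product has C5-C2 measuring 1.51 Å in the path's last minimum and C5-C8 measuring 1.49 Å at the end of the path.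

Now the height. Counting starts at the reactant-side minimum, with gas-phase electronic energy. OrbMol v2 (a neural network potential) provided both energies and geometries. I get a 1.4 kcal/mol barrier. The blind forecast of 8.0 kcal/mol for the barrier proved 6.6 kcal/mol too high. Where does the step finish? The calculation yields a reaction energy of -41.8 kcal/mol, from one end of the path to the other. The path began from a single starting conformer. The potential was fitted to ωB97M-V in def2-TZVPD.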